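We begin with what the forecaster could see: the structures, the bonds that change, the level, the medium and the question put to it. It saw no number of the calculation. So let us draw what it saw, and nothing else.

The step on the board is `[CH2:8]=[S+:2][O-:3].FC(F)(F)[C:5]1=[CH:1]CCC1>>FC(F)(F)[C@:5]12CCC[C@H:1]1[O:3][S:2][CH2:8]2`. The step drawn here, read from left to right, is a 1,3-dipolar cycloaddition of a sulfine (a thiocarbonyl oxide) to an alkene. The ring that holds the reacting double bond sits under the dipole's middle atom, and the group on that ring's reacting carbon points away from that atom. Partner A is `[CH2:8]=[S+:2][O-:3]`, which bears S2, O3 and C8, and partner B is `FC(F)(F)[C:5]1=[CH:1]CCC1`, which bears C1 and C5.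

Let us read the drawing first. C5 carries the trifluoromethyl group, and C1 carries a hydrogen. Two bonds form, C8-C5 and O3-C1. C8-S2 and C5-C1 each drop to a single bond. The product holds a five-membered ring with sulfur and oxygen in it, fused to the five-membered carbon ring.

Now the forecast, from those drawings alone. The forecaster reasoned that the carbon-carbon interaction should be the stronger of the two. It expected a tight C8-C5 contact and a looser O3-C1 contact. The forecaster thought that the substituted carbon C5 should keep the C8-C5 contact from getting very short. For the height of the climb, the forecaster reasoned that the sulfine should be a reactive dipole and that an unactivated alkene should be a sluggish partner. The forecaster thought that the trifluoromethyl group should help electronically but add cost at C5. From that balance it guessed a value for the barrier. With both bonds partly formed, the forecaster pictured a transition state central on the path.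

Now we put the calculation on the board, beginning with geometry. The saddle point between these two sides carries a single imaginary frequency of 429i cm-1. Within that motion, C8-C5 makes up 62% of the stretching of the two forming bonds in the imaginary mode, and O3-C1 makes up 38% of the stretching of the two forming bonds in the imaginary mode. Along the path the bonds change in one stage.

Let us take the carbon-carbon contact. We write C8-C5 measuring 1.54 Å at the product end of the path on the board, and next to it C8-C5 measuring 2.27 Å at the transition state. The forecast of 2.15 Å for C8-C5 was 0.12 Å too short, which counts as a hit.

Across the new ring, the other forming bond shows O3-C1 measuring 1.43 Å at the product end of the path, with O3-C1 measuring 2.16 Å at the transition state beside it. The forecast of 2.35 Å for O3-C1 was 0.19 Å too long. By length, the guess that C8-C5 would be the tighter contact does not hold: O3-C1 is the shorter at the transition state.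

How far have the bonds come at that point? For this question, charges are IAO charges and bond orders are Wiberg bond orders in the IAO basis, at B3LYP-D3(BJ)/def2-SVP. The forming pair shows C8-C5 with a bond order of 0.35 at the transition state and O3-C1 with a bond order of 0.32. Among the bonds present from the start, we read C8-S2 with a bond order of 1.38, C5-C1 with a bond order of 1.45 and S2-O3 with a bond order of 1.15. The two forming bonds have made 34% of their change in bond order on average. The forming pair also carries a synchronicity of 0.96 at the transition state. The blind forecast that the transition state would be central does not hold: the transition state is early.

That leaves the energies, and we fix the convention before writing any of them down: the level is ωB97M-V/def2-TZVP//B3LYP-D3(BJ)/def2-SVP in the gas phase and the energies are given in electronic energy, unless something else is named; a barrier is counted from the separated molecules. Let us start with the orbitals of the two partners. Of the two pairings, the gap from the HOMO of partner B to the LUMO of partner A at B3LYP-D3(BJ)/def2-SVP, 5.0 eV, is smaller than the gap from the HOMO of partner A to the LUMO of partner B at B3LYP-D3(BJ)/def2-SVP, 6.8 eV.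

What does it cost to bend each partner into its saddle-point shape? On that question, the electronic distortion energy of partner B at B3LYP-D3(BJ)/def2-SVP in the gas phase, 10.0 kcal/mol, is smaller than that of partner A, 13.4 kcal/mol. Opposite those two costs we write an electronic interaction energy of -15.7 kcal/mol between the two distorted partners at the transition state at B3LYP-D3(BJ)/def2-SVP in the gas phase.

Between the two ends of the step, the calculation has a reaction energy of -38.4 kcal/mol in electronic energy between the separate, relaxed molecules of the two sides at ωB97M-V/def2-TZVP//B3LYP-D3(BJ)/def2-SVP in the gas phase.

Now the climb itself, the last column on the board. Using the geometry method for the energy as well, we get a barrier in electronic energy above the separated molecules at B3LYP-D3(BJ)/def2-SVP in the gas phase that comes to 7.6 kcal/mol. The climb we came for stands as a barrier in electronic energy above the separated molecules at ωB97M-V/def2-TZVP//B3LYP-D3(BJ)/def2-SVP in the gas phase that comes to 19.5 kcal/mol. The blind forecast of 18.0 kcal/mol for the barrier in electronic energy above the separated molecules at ωB97M-V/def2-TZVP//B3LYP-D3(BJ)/def2-SVP in the gas phase was 1.5 kcal/mol too low, which counts as a hit.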